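`CC1CC1(C)C[CH2:1][OH:3]`

H1a-H1b forms, C1-H1a and C1-H1b break, and C1-O3 rises to a double bond in this reaction: `CC1CC1(C)C[CH2:1][OH:3]>>[H]/[O+:3]=[C-:1]\CC1(C)CC1C.[H][H]`.

The class of this step gathers steps that start from one molecule, drawn from two public data sets and recomputed at one level, in each of which, as here, a hydrogen-hydrogen bond forms, two carbon-hydrogen bonds break and a carbon-oxygen single bond becomes a double bond. Membership goes by the changing bonds and by which of them share an atom, not by what else the molecule bears; the largest member has 8 non-hydrogen atoms.

What is the starting molecule? It is a primary alcohol attached to a cyclopropane ring. The ring has three carbons: one bears a methyl group, a neighbouring one bears a second methyl group and a two-carbon chain, and the third is a methylene. The chain ends in C1, which carries the hydroxyl group.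

What sits at the reacting atoms? C1 is bonded to H1a, H1b, O3 and the other chain carbon, which links it to the ring. O3 bears one further hydrogen, which has no label. H1a and H1b are both bonded to C1, so the two hydrogens that join come from one carbon.

What happens to them? H1a and H1b leave C1 in the same step, and H1a-H1b forms in a separate molecule of dihydrogen. At the saddle point C1, H1a and H1b form a three-membered ring, with O3 outside it.

What is new in the other product? C1-O3 is drawn as a double bond. C1 bears only O3 and the chain carbon, with a formal negative charge, and O3 bears its hydrogen and a formal positive charge. The two formal charges balance, so this product is neutral as drawn.

One level throughout, B3LYP-D3(BJ)/def2-SVP, gas phase, geometries and harmonic frequencies included; in this class one molecule passes through the saddle point; each barrier is taken from the minimum at the reactant end of the path. Vibrations keep half a quantum each even at absolute zero: the zero-point energy; its change on the way to the saddle point goes into the barrier. This step has an electronic barrier of 85.9 kcal/mol; with zero-point energy it stands at 79.4 kcal/mol: a correction of -6.5 kcal/mol. In the 64 steps counted for this class the median correction is -6.6 kcal/mol, four in five from -7.0 kcal/mol to -6.3 kcal/mol; this step's correction lies inside that range. An estimate for a further step of the class: its electronic barrier with 6.6 kcal/mol taken off, give or take 0.4 kcal/mol; at least four counted steps in five bear that out. Checked on this step itself: 79.3 kcal/mol from the rule, 79.4 kcal/mol from the calculation, a distance of 0.1 kcal/mol, inside the margin.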